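`C[C:6](=[O:1])[C:7](c1cccnc1)=[C:8]=[O:2].C[C:3]#[CH:4]>>C[c:6]1[o:1][cH:4][c:3](C)[c:8](=[O:2])[c:7]1-c1cccnc1`

`COC(OC)[C:7](=[C:8]=[O:2])[C:6](C)=[O:1].C[C:3]#[CH:4]>>COC(OC)[c:7]1[c:8](=[O:2])[c:3](C)[cH:4][o:1][c:6]1C`

Taken from left to right as drawn, the one reaction is a [4+2] cycloaddition of an alpha-oxoketene with an alkyne to a 4H-pyran-4-one and so is the other.

One group separates the two drawings: the 3-pyridyl member has a 3-pyridyl ring where the dimethoxymethyl member has a dimethoxymethyl group. On the left-hand side of each reaction stand two molecules. One is the ketene partner, in which C8 is double-bonded to O2 and to C7, and C7 is joined to C6, which carries a methyl group and a double bond to O1. The other is the alkyne, with C3 triple-bonded to C4, a methyl group on C3 and a hydrogen on C4. The right-hand side of each reaction is one molecule built around a six-membered ring. Walking round that ring from the oxygen, I read O1, C4, C3, C8, C7, C6. For both members, two new bonds close it: O1-C4 forms and C8-C3 forms. No pair of atoms joined on the left-hand side comes apart on the right-hand side. Among the bonds already present, O1-C6 drops to a single bond, C7-C8 drops to a single bond, C4-C3 goes from triple to double, and C6-C7 rises to a double bond. The changed group stands on C7 on each side, an atom whose bonds change. Neither new bond has C7 as an end; its neighbour C8 is one end of the new C8-C3 bond.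

Structures are not part of the comparison: reactants and products are those optimised at B3LYP-D3(BJ)/def2-SVP for both levels; either member's reaction energy is a difference between the separate, relaxed molecules of the two sides: right-hand side less left-hand side; the reaction energies compared are electronic ones, for the gas phase; two reaction energies within 1.0 kcal/mol of each other are too close to call; otherwise the more negative one is named as the lower.

At M06-2X/def2-TZVP the reaction energy of the 3-pyridyl member is -58.0 kcal/mol and that of the dimethoxymethyl member -56.9 kcal/mol; the difference comes to 1.1 kcal/mol, and the lower value belongs to the 3-pyridyl member.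

At ωB97M-V/def2-TZVP, -58.4 kcal/mol is computed as the reaction energy of the 3-pyridyl member, -57.5 kcal/mol as that of the dimethoxymethyl member; neither is named as the lower, since 0.9 kcal/mol is too close to call.

The difference, the dimethoxymethyl member's reaction energy less the 3-pyridyl member's, is itself a reaction energy: that of a formal exchange, the dimethoxymethyl member's reaction run forwards and the 3-pyridyl member's run backwards.

Putting ωB97M-V/def2-TZVP in place of M06-2X/def2-TZVP shifts the 3-pyridyl member's reaction energy by -0.4 kcal/mol and the dimethoxymethyl member's by -0.6 kcal/mol; the difference was +1.1 kcal/mol and becomes +0.9 kcal/mol: a change of 0.2 kcal/mol.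

For this class the count runs over 333 pairs, which draw on 229 reactions: the median sizes are 0.5 kcal/mol for the shift of a reaction energy and 0.3 kcal/mol for the change of a difference; in eight pairs out of ten the change stays at 0.6 kcal/mol or less; of 214 pairs with a lower member at M06-2X/def2-TZVP, that member is still the lower at ωB97M-V/def2-TZVP in 202, the other one in none, and the call is too close in 12; this pair was itself counted.

For one more pair from the class, no correction is applied: the difference at M06-2X/def2-TZVP is taken over at ωB97M-V/def2-TZVP, and eight times out of ten that misses by 0.6 kcal/mol or less; of the 214 ranked pairs the ranking survives in 202; the 0.3 kcal/mol of a difference compares with 0.5 kcal/mol for a reaction energy on its own: larger, though not double; the accuracy of either level is not what these counts test.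

This pair: a change of 0.2 kcal/mol in the difference, within the 0.6 kcal/mol that covers eight pairs in ten; at M06-2X/def2-TZVP the lower reaction energy belongs to the 3-pyridyl member; at ωB97M-V/def2-TZVP the call is too close.

How often such an estimate holds was counted on some computed cases of the class; for further cases it may hold less often.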